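`[CoH:1]<-1(<-[C-]#[O+])(<-[C-]#[O+])(<-[CH:2](=[CH2:5]1)CN(C(c1c(N)c2cnn(c2nc1)CCC#CC)=O)C)<-[P:3](C)(C)C`

The bonds at stake lie around H1 and C5, on a cobalt centre that also holds a substituted alkene, in this step: `[CoH:1]<-1(<-[C-]#[O+])(<-[C-]#[O+])(<-[CH:2](=[CH2:5]1)CN(C(c1c(N)c2cnn(c2nc1)CCC#CC)=O)C)<-[P:3](C)(C)C>>[Co:1](<-[C-]#[O+])([C@H:2](CN(C(=O)c1c(c2cnn(c2nc1)CCC#CC)N)C)[CH3:5])(<-[P:3](C)(C)C)<-[C-]#[O+]`. C5-H1 forms while Co1-H1 and Co1-C5 turn into an agostic contact. The step is a hydride shift from cobalt to the end carbon of a bound alkene. An arrow in the drawing shows a ligand atom that lends electrons to the metal, and arrows from neighbouring carbons stand for one side-on hold. The neural network potential OrbMol v2 gave both energies and geometries; OrbMol v2 was fitted to ωB97M-V/def2-TZVPD, and a small network taught at this level on like steps corrected energies and geometries alike.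

Read that way, the drawing gives H1 bound to Co1 and the alkene C2-C5 held side-on. At the start Co1 carries trimethylphosphine and two carbon monoxide ligands. Three atoms carry the motion: H1, which travels from the metal; C5, the terminal carbon of the alkene; and C2, its inner carbon. In the drawn end form, C2 is a stereocentre bonded to Co1 through a single bond, and C5 has become a methyl group. The phosphine and both carbonyl ligands remain on Co1. The rest of the molecule hangs from C2 as a tether to a methylated amide, whose carbonyl sits on a pyrazolopyridine bearing an amino group and a pentynyl chain. No other reactive group of the molecule was examined. This is one step of the cycle, from a complex treated as formed.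

The drawing leaves several matters open. How does the alkene lie at the start? At the start the alkene lies across the line from Co1 to H1, so its turn is part of the climb. Where does P3 stand on the metal relative to H1? On Co1, P3 starts opposite H1, and at the end it stands beside H1. Does the end form keep any tie between Co1 and the travelling hydrogen? The drawing leaves it out, but at the end H1 and C5 are still held by Co1, an agostic contact. Which arrangements of the ligands were treated? One arrangement of the ligands was computed. Which spin state was taken? All three points were computed as singlets.

Lengths follow the hydrogen through the three points. In the starting form Co1-H1 is 1.46 Å, at the top of the barrier 1.49 Å, in the final form 1.75 Å. C5-H1 passes from 1.62 Å at the top of the barrier to 1.16 Å in the final form. At the top of the barrier Co1-C5 measures 2.11 Å; it is 2.05 Å in the starting form and 2.20 Å in the final form. The alkene and the new cobalt-carbon bond appear in the lengths as well. In the starting form C2-C5 is 1.40 Å, at the top of the barrier 1.40 Å, in the final form 1.50 Å. Co1-C2 is 2.06 Å at the top of the barrier and 1.95 Å in the final form. The angle C2-Co1-H1 measures 88° at the top of the barrier, and the angle Co1-H1-C5 is 85° at the top of the barrier.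

The question of energy comes last. Gas-phase electronic energy is meant, measured from the first minimum. The step passes through a saddle point 8.6 kcal/mol above the start. The barrier comes from a single starting conformer. The second minimum sits 2.4 kcal/mol above the first. That leaves 6.2 kcal/mol for the reverse step. Zero-point energy is left out of the electronic energies, and a hydrogen moves in this step. The drawing fixed which carbon ends on cobalt, and the calculation did not choose it.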